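A: In `CO[C:6](=[CH2:9])[CH-:1][N+:5]#[C:7]C(F)(F)F>>CO[C:6]1=[CH:1][N:5]=[C:7](C(F)(F)F)[CH2:9]1`, the trifluoromethyl group sits on C7, the methoxy group sits on C6, and C9 is a methylene end with two hydrogens.

B: And what stands next to them?

A: C1 carries one hydrogen and the formal negative charge, and it lies between C6 and N5, which carries the formal positive charge. C7 has no hydrogen; it is joined to N5 by a triple bond.

B: Then what has to change in the drawing?

A: One bond forms: C7-C9. No bond breaks. C6-C9 drops to a single bond, and C1-C6 rises to a double bond. The triple bond at N5 is drawn as a double bond in the product. The open chain closes to a five-membered ring, and the methoxy and trifluoromethyl groups stay on their carbons.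

B: Give it a name.

A: The step drawn here, read from left to right, is a 1,5-electrocyclisation of a C-vinyl nitrile ylide.

B: How close have the two ends come at the saddle point?

A: The optimised saddle point has C7-C9 measuring 2.46 Å at the transition state and a single imaginary frequency of 336i cm-1. The closed ring shows C7-C9 measuring 1.50 Å at the product end of the path. For the next questions, the bond orders are of Wiberg's kind, in the IAO basis and the charges are IAO charges, at B3LYP-D3(BJ)/def2-SVP.

B: How far has the new bond come by then?

A: C7-C9 has made 23% of its change in bond order at the transition state. The saddle point shows C7-C9 with a bond order of 0.28.

B: And the bonds along the chain? C1-N5 is drawn single on both sides, so the drawing gives no help there.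

A: The same structure has C1-C6 with a bond order of 1.20, C6-C9 with a bond order of 1.52 and C1-N5 with a bond order of 1.48.

B: What happens to the charge on the two carbons that are joining?

A: The carbon bearing the trifluoromethyl group pairs C7 with a charge of -0.10 e at the reactant end of the path with C7 with a charge of -0.03 e at the transition state. The methylene end pairs C9 with a charge of -0.39 e at the reactant end of the path with C9 with a charge of -0.39 e at the transition state.

B: Where between the two ends of the path does that place the saddle point, and does anything happen in separate stages?

A: The saddle point is early, and along the path the bonds change in one stage.

B: Now the energy. How high is the climb?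

A: First the convention: unless the sentence names something else, read every energy as electronic energy at PBE0-D3(BJ)/def2-TZVP on geometries from B3LYP-D3(BJ)/def2-SVP in the gas phase and every barrier as measured from the minimum at the reactant end of the path. The ring closure has a 13.2 kcal/mol barrier at PBE0-D3(BJ)/def2-TZVP//B3LYP-D3(BJ)/def2-SVP in the gas phase, in electronic energy, above the minimum at the reactant end of the path.

B: And where does the step end?

A: The calculation places the ring with a -45.6 kcal/mol reaction energy at PBE0-D3(BJ)/def2-TZVP//B3LYP-D3(BJ)/def2-SVP in the gas phase, in electronic energy, between the minima at the two ends of the path.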